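The furan `CO[c:8]1[cH:5][cH:9]o[cH:4]1` carries a methoxy group on C8, next to the ring carbon C4, while C5 and C9 bear only hydrogen. In the alkene `C/[CH:7]=[CH:2]/[N+](=O)[O-]` the nitro group sits on C2 and a methyl group on C7. The bonds C9-C7 and C4-C2 form, giving the oxygen-bridged adduct `CO[C:8]1=[CH:5][C@@H:9]2O[C@H:4]1[C@H:2]([N+](=O)[O-])[C@H:7]2C`. C5-C8 rises to a double bond, and C7-C2 drops to a single bond. The reacting atoms form a ring of six atoms at the endo transition state.

The forecaster reasoned that the nitro group pulls electron density from the alkene and that the methoxy group feeds density into the furan toward C4. It expected this pairing of C4 with C2 to bring the barrier below that of a furan addition without such groups, though the pairing is in fact mismatched, since the nitro group makes C7, not C2, the electrophilic end of the alkene. For the reaction energy, the forecaster argued that the furan gives up the stabilisation of its ring. It reasoned that two new single bonds would still leave the adduct beneath the reactants.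

For the energies, what follows is electronic energy at ωB97M-V/def2-TZVP on geometries from B3LYP-D3(BJ)/def2-SVP in the gas phase wherever nothing else is named, with each barrier counted from the separated molecules. The saddle point has a barrier in electronic energy above the separated molecules at ωB97M-V/def2-TZVP//B3LYP-D3(BJ)/def2-SVP in the gas phase that comes to 14.7 kcal/mol. On the height of the climb, the blind forecast of 15.5 kcal/mol for the barrier in electronic energy above the separated molecules at ωB97M-V/def2-TZVP//B3LYP-D3(BJ)/def2-SVP in the gas phase came out 0.8 kcal/mol too high, which counts as a hit. The adduct is reached with a reaction energy of -20.5 kcal/mol in electronic energy between the separate, relaxed molecules of the two sides at ωB97M-V/def2-TZVP//B3LYP-D3(BJ)/def2-SVP in the gas phase. The blind forecast of -13.0 kcal/mol for the reaction energy in electronic energy between the separate, relaxed molecules of the two sides at ωB97M-V/def2-TZVP//B3LYP-D3(BJ)/def2-SVP in the gas phase came out 7.5 kcal/mol too high.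

The same saddle point yields other numbers in other kinds of energy. Zero-point energy is the vibrational energy that a molecule keeps even in its lowest vibrational state. With this term included the calculation finds a barrier in electronic energy with zero-point energy above the separated molecules at ωB97M-V/def2-TZVP//B3LYP-D3(BJ)/def2-SVP in the gas phase that comes to 16.2 kcal/mol. The thermal terms then lead to a barrier in enthalpy above the separated molecules at ωB97M-V/def2-TZVP//B3LYP-D3(BJ)/def2-SVP in the gas phase that comes to 15.5 kcal/mol. Next in the series comes a barrier in free energy (harmonic, 1 atm) above the separated molecules at ωB97M-V/def2-TZVP//B3LYP-D3(BJ)/def2-SVP in the gas phase that comes to 29.9 kcal/mol. Treating the low modes differently leaves a barrier in free energy (low modes after Grimme, 1 atm) above the separated molecules at ωB97M-V/def2-TZVP//B3LYP-D3(BJ)/def2-SVP in the gas phase that comes to 30.3 kcal/mol. A change of standard state gives a barrier in free energy (low modes after Grimme, 1 M) above the separated molecules at ωB97M-V/def2-TZVP//B3LYP-D3(BJ)/def2-SVP in the gas phase that comes to 28.4 kcal/mol.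

The remaining choice is the starting point of the count. The two partners can first form a complex, and from that minimum the step shows a barrier in electronic energy above the complex of the two partners at ωB97M-V/def2-TZVP//B3LYP-D3(BJ)/def2-SVP in the gas phase that comes to 20.1 kcal/mol. The same zero gives a barrier in free energy (harmonic, 1 atm) above the complex of the two partners at ωB97M-V/def2-TZVP//B3LYP-D3(BJ)/def2-SVP in the gas phase that comes to 23.2 kcal/mol.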